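In `C=CC(=O)[C@@H]1C[C@@H:8]2[CH:7]=[N:1][C@H:4]1[N:3]=[N:5]2>>C=CC(=O)[C@@H]1C[CH:8]=[CH:7][N:1]=[CH:4]1.[N:5]#[N:3]` two bonds have to be broken, C8-N5 and N3-C4, and none has to be made. As drawn, from left to right, this step is a retro-Diels-Alder loss of dinitrogen from the bicyclic adduct of an azine and an alkene. The reactant `C=CC(=O)[C@@H]1C[C@@H:8]2[CH:7]=[N:1][C@H:4]1[N:3]=[N:5]2` is a bicycle whose two bridgehead carbons, C4 and C8, each carry one hydrogen. Three bridges link these carbons. One is the pair N3 and N5, joined by a double bond, with N3 on C4 and N5 on C8. Another is the pair N1 and C7, also joined by a double bond, with N1 on C4 and C7, which bears one hydrogen, on C8. The third is a pair of saturated carbons: a methylene on C8 and, on C4, a ring carbon that carries the vinyl ketone side chain. The two nitrogens N3 and N5 leave as dinitrogen, `N#N`, with a triple bond between them. The six-membered ring that remains, `C=CC(=O)[C@H]1[CH:4]=[N:1][CH:7]=[CH:8]C1`, has two new double bonds, C8-C7 and C4-N1. N1-C7 drops to a single bond. C8 now bears its hydrogen, C7 and the methylene, while C4 bears its hydrogen, N1 and the ring carbon with the side chain. Both barriers are electronic energies in the gas phase, counted from the reactant at its lowest located minimum, on geometries from B3LYP-D3(BJ)/def2-SVP. -1.3 kcal/mol: by so much this step's barrier moves from B3LYP-D3(BJ)/def2-SVP, 7.7 kcal/mol, to B3LYP-D3(BJ)/def2-TZVP, 6.4 kcal/mol. Among the 376 steps of its class computed alike the median move is -1.3 kcal/mol; between -1.5 kcal/mol and -1.1 kcal/mol lie eight of ten: this step lies inside that span. Add the class's median to a barrier at B3LYP-D3(BJ)/def2-SVP: in eight of ten or more of these steps the sum lay within 0.2 kcal/mol of the barrier at B3LYP-D3(BJ)/def2-TZVP; on a next step of the class allow for as much. Taken as it is, this step's barrier at B3LYP-D3(BJ)/def2-SVP misses the one at B3LYP-D3(BJ)/def2-TZVP by 1.3 kcal/mol; adding the median gives 6.4 kcal/mol and leaves 0.0 kcal/mol: within the allowance. This step is one of the 376 steps counted.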